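As drawn, `C/[CH:8]=[S+:7]/[O-:3].FC(F)(F)[C:2]1=[CH:6]CCCC1>>C[C@H:8]1[S:7][O:3][C@@H:6]2CCCC[C@:2]12C(F)(F)F` places a methyl group and a hydrogen on C8 of the sulfine, a trifluoromethyl group on C2 of the alkene, and a hydrogen on C6. The step drawn here, read from left to right, is a 1,3-dipolar cycloaddition of a sulfine (a thiocarbonyl oxide) to an alkene. The group on the reacting carbon of the ring sits under the dipole's middle atom, and the ring that holds the reacting double bond points away from that atom; this sulfine has two forms, and this step starts from the one with the larger group on carbon across from the oxygen; its barrier and reaction energy count from that form alone. The dipole is the chain of C8, S7 and O3: C8 is doubly bonded to S7, S7 bears a formal positive charge, and O3 bears a formal negative charge. The alkene partner is a cyclohexene in which C2 and C6 are the doubly bonded ring carbons, each with a ring methylene group as a further carbon neighbour. C8-C2 forms at one end of the dipole, and O3-C6 forms at the other. C8-S7 drops to a single bond, as does C2-C6, and the product carries no formal charge. In the bicyclic product, a five-membered ring of C8, S7, O3, C6 and C2 shares the C2-C6 bond with the six-membered carbocycle. C2 has four carbon neighbours: C8, C6, a ring methylene carbon and the carbon of the trifluoromethyl group. C6 bears O3, and S7 has C8 and O3 as its two neighbours. C8, C6 and C2 are stereocentres as drawn. All barriers rest on electronic energies from B3LYP-D3(BJ)/def2-SVP; the structures are the gas-phase ones throughout, and a solvent model is laid on them in single-point calculations; each barrier stands above the separated molecules. The barrier of this step is 8.6 kcal/mol in the gas phase, 10.1 kcal/mol in a conductor-like polarizable continuum model of toluene, and the shift is +1.5 kcal/mol. With 492 steps of this class counted, this change of medium moves the barrier by +1.3 kcal/mol in the median; +0.7 kcal/mol to +1.9 kcal/mol covers eight of ten steps; this step is not one of the counted; it lies within that span. As for a further step of this class, the barrier in the gas phase plus 1.3 kcal/mol serves as the estimate of the one in the conductor-like model of toluene; that estimate has a margin of 0.6 kcal/mol, the farthest that the span runs from its median; such a margin leaves the continuum model's own error aside. Taking this step as the case, 8.6 kcal/mol plus 1.3 kcal/mol is 9.9 kcal/mol; the calculation in the conductor-like model of toluene gives 10.1 kcal/mol, and that leaves 0.2 kcal/mol, inside the margin; the barrier in the gas phase, left as it is, lies 1.5 kcal/mol from the value computed in the conductor-like model of toluene. The def2-SVP basis is too small for the bonds of oxidised sulfur. B3LYP-D3(BJ)/def2-SVP puts this step's gas-phase barrier too low: on the same geometries ωB97M-V/def2-TZVP gives 20.9 kcal/mol.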